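In `C[O:6][C:5](=O)[CH:4]=[CH2:7]>>C[O:6][CH:4]1[C:5](=O)[CH2:7]1`, the bonds C5-C7 and C4-O6 have to be made and the bond C5-O6 has to be broken. A carbon-carbon bond forms, a carbon-oxygen bond forms, a carbon-oxygen bond breaks and a carbon-carbon double bond becomes a single bond: this step and the other members of its class, steps that start from one molecule, taken from a public data set and computed anew, share this pattern of bonds. The class takes in which changing bonds share an atom and leaves out all else in a structure; in size the members go up to 10 non-hydrogen atoms. The reactant is methyl acrylate, an open-chain ester with four carbon atoms in all. C5 is its carbonyl carbon: it carries a doubly bonded oxygen and has single bonds to O6 and to C4. O6 links C5 to the methyl group. C4 bears one hydrogen, and its double bond runs to C7, a terminal methylene carbon. O6 leaves C5 and attaches to the neighbouring carbon C4, while C5 binds the terminal carbon C7. C4-C7 drops to a single bond. C4, O6, C5 and C7 each stand in two of the changing bonds, and at the saddle point these reacting atoms form a ring of four atoms. The product, a cyclopropanone, holds a new three-membered carbon ring made of C4, C5 and C7. The ester group is gone: C5 is now a ketone carbon within the ring, and C4 bears the methoxy group and one hydrogen. Counted from the minimum at the reactant end of the path: electronic energies, gas phase, geometries from B3LYP-D3(BJ)/def2-SVP throughout. 85.7 kcal/mol at B3LYP/def2-SVP, 86.1 kcal/mol at B3LYP-D3(BJ)/def2-SVP: this step's barrier moves by +0.4 kcal/mol between the two. Its class, 125 steps computed alike, has a median of -0.6 kcal/mol for that change, with eight of ten from -1.5 kcal/mol to +0.1 kcal/mol: this step lies over the upper end of that span. The class's median move, -0.6 kcal/mol, is smaller than the allowance, so it is the allowance that counts; what carries over to a next step computed alike is the barrier at B3LYP/def2-SVP plus the class's median, with an allowance of 0.9 kcal/mol, as an estimate of the barrier at B3LYP-D3(BJ)/def2-SVP: eight of ten or more of the counted steps lay inside. If nothing is added, this step's barrier at B3LYP/def2-SVP is 0.4 kcal/mol off the one at B3LYP-D3(BJ)/def2-SVP; with the median added the sum reads 85.1 kcal/mol and misses by 1.0 kcal/mol: outside the allowance; here the barrier at B3LYP/def2-SVP taken as it is lies nearer than the sum. This step is one of the 125 steps counted.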